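The structures of the step are `Cl[C:5]#[N+:2][O-:3].CCO[C:9]1=[CH:7]C(=O)CCC1>>CCO[C@:9]12CCCC(=O)[C@H:7]1[C:5](Cl)=[N:2][O:3]2`. A chlorine atom stands on C5, an ethoxy group stands on C9, and a ketone carbonyl group stands next to C7. The step drawn here, read from left to right, is a 1,3-dipolar cycloaddition of a nitrile oxide to an alkene.

In the nitrile oxide, C5 carries the chlorine atom and is joined by a triple bond to N2. N2 carries a positive formal charge and is bonded to O3, which carries a negative formal charge. The alkene partner is a ring of six carbon atoms, and the double bond of that ring joins C7 and C9. C9 carries the ethoxy group through its oxygen atom and is also bonded to a ring methylene group, so it bears no hydrogen. C7 carries one hydrogen and is bonded to the carbonyl carbon of the ketone. The remaining ring atoms are three methylene groups.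

Reading across the arrow, two bonds form. C5-C7 joins the carbon end of the nitrile oxide to the hydrogen-bearing alkene carbon, and O3-C9 joins its oxygen end to the ethoxy-bearing carbon. C7-C9 drops to a single bond. C5-N2 is a triple bond in the reactant as drawn and a double bond in the product as drawn, and the product shows no formal charge on N2 or O3. The chlorine atom stays on C5, the ethoxy group stays on C9, and the hydrogen stays on C7. In the product, C9 carries the ethoxy oxygen, O3, C7 and a methylene group, while C7 carries hydrogen, the carbonyl carbon, C5 and C9. Both are stereocentres as drawn. The new ring runs through C5, N2, O3, C9 and C7, and it shares C7-C9 with the carbon ring of the ketone, so the product is bicyclic. At the transition state the reacting atoms form a ring of five atoms.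

How far a bond has come means the share that it has made of its change in Wiberg bond order between the path's two ends; energies are electronic, at B3LYP-D3(BJ)/def2-SVP, in the gas phase, counted from the complex of the two partners. 8.9 kcal/mol is the barrier, -40.6 kcal/mol the reaction energy. At the saddle point C5-C7 measures 2.26 Å (bond order 0.24) and O3-C9 measures 2.53 Å (bond order 0.13). At the saddle point the two forming bonds have come 19% of their way on the mean; its class, 1,461 steps computed alike, has a median of 26%, with eight of ten from 21% to 31%: this step lies under the lower end of that span. These steps split at their median reaction energy, -34.6 kcal/mol: the more downhill half has its saddle points at a median of 24%, the other half at 29%: in this class the bonds have come less far at the saddle points of the more downhill steps; this step is of the more downhill half. Three classes computed alike, in the order of their median reaction energies, each with that median and with the median of how far the bonds have come at its saddle points: this step's class, 1,461 steps: -34.6 kcal/mol, 26%; a retro-Diels-Alder loss of an alkene from a bicyclooctadiene to an arene, 43 steps: -10.3 kcal/mol, 50%; a Chugaev elimination, 42 steps: +2.6 kcal/mol, 45%. In this step's class the bonds have come within 5 points of the class's median in eight of ten or more of the steps: so much to allow for on a next step of the class; less far the more downhill that next step is. For steps of this kind the more reliable ωB97M-V/def2-TZVP puts the reaction energy about 10 kcal/mol lower than B3LYP-D3(BJ)/def2-SVP does, which would make it about -51 kcal/mol for this step. At ωB97M-V/def2-TZVP the median reaction energy for this step's class would be about -45 kcal/mol in place of -34.6 kcal/mol.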